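Let us take this rearrangement slowly, and you start with the drawing. The reactant is `C/[CH:7]=[C:9](/[CH:8]=O)[NH2:6]`. What sits on the reacting atoms? C9 is one end of a carbon-carbon double bond, and it bears two groups: the amino nitrogen N6 and the aldehyde carbon C8. The other end of that double bond is C7, which bears a methyl group and one hydrogen. C8 is the carbon of the aldehyde group, with its oxygen and its hydrogen.

Now look at the product, `C[CH:7]([CH:8]=O)[C-:9]=[NH2+:6]`. Where is the aldehyde group now? It sits on C7. So the aldehyde group has moved from one carbon to its neighbour. C8-C7 forms. C9-C8 breaks. In the drawing, C9-C7 drops to a single bond, and C9-N6 rises to a double bond. C9 ends with a formal negative charge and only two neighbours, and N6 carries the formal positive charge.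

Which atoms take part in the move itself? C7, C8 and C9, three of them, so at the top of the path they make a ring of three atoms, with C8 held between the two carbons.

That leaves you with questions which the drawing alone does not settle. How high is the barrier for such a shift? Where along the bond changes does the transition state lie? And how do the two bonds at C8 stand at the points of the path?

Two conventions you need for what comes. For the energies: energies are given in electronic energy at B3LYP-D3(BJ)/def2-SVP in the gas phase, unless something else is named, and a barrier is counted from the minimum at the reactant end of the path. For the bonds: by bond order is meant the Wiberg bond order in the IAO basis.

Now walk along the path from the reactant end, and keep your eye on C8 and its two carbon partners. The calculation gives a point where 26% into the stretch of the path in which the bonds change, the electronic energy at B3LYP-D3(BJ)/def2-SVP in the gas phase stands at 39.2 kcal/mol above the minimum at the reactant end of the path; C8-C7 is 2.05 Å long (bond order 0.21), C9-C8 is 1.54 Å long (0.96).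

What do you look at next? The top of the path. By the calculation, the transition state lies at 62% of the stretch of the path in which the bonds change. How do the two bonds at C8 stand there? The calculation finds that C8-C7 is further along than C9-C8 at the transition state. You can also ask of each bond where its own midpoint lies: C8-C7 reaches half of its change at 52% of the stretch of the path in which the bonds change, and C9-C8 reaches half of its change at 63% of that stretch. As for the place of the top, judged by how far the bond changes have come, the transition state is central. Is there any stop on the way? By the calculation, the path runs in one stage.

How high is the top? The calculation gives a barrier of 56.0 kcal/mol in electronic energy above the minimum at the reactant end of the path at B3LYP-D3(BJ)/def2-SVP in the gas phase. On the same geometries it gives a barrier of 55.1 kcal/mol in electronic energy above the minimum at the reactant end of the path at ωB97M-V/def2-TZVP//B3LYP-D3(BJ)/def2-SVP in the gas phase.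

Now go on to the product end and look once again at C8, at its distance to C7 and to C9, and at the energy there: 99% into the stretch of the path in which the bonds change, the electronic energy at B3LYP-D3(BJ)/def2-SVP in the gas phase stands at 45.3 kcal/mol above the minimum at the reactant end of the path; C8-C7 is 1.55 Å long (bond order 0.91), C9-C8 is 2.20 Å long (0.08).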